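Question: how far does the barrier of the step `[H]/N=[C:2]1\N(O)[CH:4]1/[CH:1]=[N:9]/C>>[H]/N=[c:2]1\n(O)[cH:4][cH:1][n:9]1C` differ from level to level of theory on one set of optimised structures?

Answer: the bonds change in a ring of four reacting atoms at the saddle point, namely C2, C4, C1 and N9. Read from the drawing, the reactant holds a three-membered ring of C2, C4 and the nitrogen with the hydroxy group. C2 also carries a doubly bonded nitrogen with its hydrogen, and C4 carries a side chain in which C1 is doubly bonded to N9, which bears a methyl group. In the step, N9-C2 forms and C2-C4 breaks. N9-C1 drops to a single bond, and C4-C1 gains double-bond character. The product holds a five-membered ring of C2, C4, the same hydroxy-bearing nitrogen, C1 and N9.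

The saddle point and the minima on both sides were optimised at B3LYP-D3(BJ)/def2-SVP in gas phase, and every other level is a single point on those structures. Two questions stay open. How high is the barrier at each level, and how far does each level stand from the level of the optimisation? What follows is electronic energy at B3LYP-D3(BJ)/def2-SVP in the gas phase wherever nothing else is named, with each barrier counted from the minimum at the reactant end of the path.

The shifts come before the barriers, and the dispersion term comes before the shifts. At B3LYP-D3(BJ)/def2-SVP, in electronic energy, the D3(BJ) dispersion term moves the barrier, counted from the minimum at the reactant end of the path, by 0.9 kcal/mol, which counts as about the same. Two further single points remain, each with a name of its own. Set against B3LYP-D3(BJ)/def2-SVP, M06-2X/def2-TZVP//B3LYP-D3(BJ)/def2-SVP moves the barrier, counted from the minimum at the reactant end of the path, by 0.6 kcal/mol, which counts as about the same, both in electronic energy in the gas phase. For the last of the levels, set against B3LYP-D3(BJ)/def2-SVP, ωB97M-V/def2-TZVP//B3LYP-D3(BJ)/def2-SVP moves the barrier, counted from the minimum at the reactant end of the path, by 0.3 kcal/mol, which counts as about the same, both in electronic energy in the gas phase.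

Now the barriers themselves, in the same order of levels. The level of the optimisation gives a barrier of 43.5 kcal/mol in electronic energy above the minimum at the reactant end of the path at B3LYP-D3(BJ)/def2-SVP in the gas phase. The first single point comes to a barrier of 44.4 kcal/mol in electronic energy above the minimum at the reactant end of the path at B3LYP/def2-SVP//B3LYP-D3(BJ)/def2-SVP in the gas phase. The second brings a barrier of 44.1 kcal/mol in electronic energy above the minimum at the reactant end of the path at M06-2X/def2-TZVP//B3LYP-D3(BJ)/def2-SVP in the gas phase. The third brings a barrier of 43.2 kcal/mol in electronic energy above the minimum at the reactant end of the path at ωB97M-V/def2-TZVP//B3LYP-D3(BJ)/def2-SVP in the gas phase.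

What does each level give for the step as a whole, from the reactant to the product? The level of the optimisation gives a reaction energy of -54.4 kcal/mol in electronic energy between the minima at the two ends of the path at B3LYP-D3(BJ)/def2-SVP in the gas phase. The first single point comes to a reaction energy of -52.8 kcal/mol in electronic energy between the minima at the two ends of the path at B3LYP/def2-SVP//B3LYP-D3(BJ)/def2-SVP in the gas phase. The second brings a reaction energy of -51.1 kcal/mol in electronic energy between the minima at the two ends of the path at M06-2X/def2-TZVP//B3LYP-D3(BJ)/def2-SVP in the gas phase. The third brings a reaction energy of -50.8 kcal/mol in electronic energy between the minima at the two ends of the path at ωB97M-V/def2-TZVP//B3LYP-D3(BJ)/def2-SVP in the gas phase.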